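Which bonds change in `[CH:2]#[N+:8][CH2-:3].CO/[CH:7]=[CH:9]/C>>CO[C@H:7]1[CH:2]=[N:8][CH2:3][C@@H:9]1C`, and what barrier do two kinds of calculation give this step?

As drawn, from left to right, this step is a 1,3-dipolar cycloaddition of a nitrile ylide to an alkene.

The bonds to be made are C2-C7 and C3-C9, and C7-C9 drops to a single bond. Nothing leaves: every atom of both reactants stands in the product.

The nitrile ylide `[CH:2]#[N+:8][CH2-:3]` is a chain of three heavy atoms, C2, N8 and C3. C2 bears one hydrogen and is joined to N8 by a triple bond. N8 sits in the middle of the chain and carries the formal positive charge. C3 is a methylene end with two hydrogens, singly bonded to N8, and carries the formal negative charge. The two ends of the chain, C2 and C3, each take up a new partner, whereas N8 gains none.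

The alkene `CO/[CH:7]=[CH:9]/C` has its double bond between C7 and C9. C7 bears a methoxy group, attached through oxygen, and one hydrogen. C9 bears a methyl group and one hydrogen. As drawn, the methoxy and methyl groups stand trans across the double bond. The pairing of the ends is fixed by the labels: the hydrogen-bearing end C2 meets the oxygen-bearing C7, and the methylene end C3 meets the methyl-bearing C9.

The product `CO[C@H:7]1[CH:2]=[N:8][CH2:3][C@@H:9]1C` is new in its five-membered ring, which holds one nitrogen. N8 now bears no formal charge and carries a double bond to C2, C3 is a neutral ring methylene, and C7 and C9 are stereocentres.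

The geometries come from B3LYP-D3(BJ)/def2-SVP; the barriers, electronic energies in the gas phase, count from the separated molecules. This step's barrier is 17.1 kcal/mol at B3LYP/def2-SVP and 10.2 kcal/mol at B3LYP-D3(BJ)/def2-SVP: it moves by -6.9 kcal/mol. The class's own record, 104 steps computed alike: a median move of -7.1 kcal/mol, eight of ten from -8.1 kcal/mol to -6.3 kcal/mol: this step lies inside that span. The barrier at B3LYP/def2-SVP with the class's median added came within 1.0 kcal/mol of the barrier at B3LYP-D3(BJ)/def2-SVP in eight of ten or more of these steps: allow for as much on a next step of the class. On this step itself 17.1 kcal/mol with the median added gives 10.0 kcal/mol, 0.2 kcal/mol from the 10.2 kcal/mol at B3LYP-D3(BJ)/def2-SVP: within that allowance; with nothing added the two barriers lie 6.9 kcal/mol apart; this step is itself among the 104 steps counted.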